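The forecaster could see the two drawn structures, `C=[C:5]([N:4]=[C:3]=O)[N:7](C)N` and `C=[C:5]=[N:4][C:3](=O)[N:7](C)N`, the bonds that change, and the kind of energy that was asked for. No energy, no length and no geometry of the saddle point lay before it.

What do the drawings alone say? N7 carries a methyl group and an amino group and sits on C5, which also bears a terminal methylene group and N4. N4 leads on to C3, the carbon of the isocyanate group. In the product N7 is bonded to C3. The bond N7-C3 forms and the bond N7-C5 breaks. The reacting atoms N7, C5, N4 and C3 form a ring of four atoms at the transition state.

How high would the barrier be? The forecaster reasoned that the lone pair on N7 would be made more available by the neighbouring amino nitrogen. It reasoned that C3 should be strongly electrophilic, so that the attack should begin readily. The forecaster thought that the cleavage at C5 would be a costly rearrangement of the pi system. It expected poor orbital alignment in the four-membered ring. The forecaster concluded that the electronic help should keep the barrier under that of a purely thermal alkyl shift, but that it would stay above that of a simple addition.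

How long would the two partial bonds be? The forecaster expected the forming bond to be somewhat longer than the breaking one, because it thought that attack on the isocyanate carbon would begin at long range.

Where on the path would the saddle point lie? The forecaster assumed that the reaction would be roughly thermoneutral, and it inferred that the transition state should lie near the middle.

Now the geometry from the calculation. The optimised saddle point has an N7-C3 distance of 1.52 Å at the transition state. For this forming bond, the forecast of 1.95 Å for N7-C3 came out 0.43 Å too long.

The other bond of N7 starts from an N7-C5 distance of 1.41 Å at the reactant end of the path. In the four-membered ring the calculation finds an N7-C5 distance of 2.03 Å at the transition state. The forecast of 1.90 Å for N7-C5 came out 0.13 Å too short, which counts as a hit.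

How far have the two bonds come? A word on the measures is needed: the bond orders are of Wiberg's kind, in the IAO basis and the charges are IAO charges, at B3LYP-D3(BJ)/def2-SVP. By these measures, N7-C3 stands at 72% of its change in bond order at the transition state, and N7-C5 stands at 66% of its change in bond order. As to the place of the saddle point on the path, the blind forecast that the transition state would be central does not hold: the saddle point is late.

How high is the climb? On the convention, what follows is electronic energy at ωB97M-V/def2-TZVP on geometries from B3LYP-D3(BJ)/def2-SVP in the gas phase wherever nothing else is named, with each barrier counted from the minimum at the reactant end of the path. Between the two ends the computed path has an 11.8 kcal/mol reaction energy in electronic energy between the minima at the two ends of the path at ωB97M-V/def2-TZVP//B3LYP-D3(BJ)/def2-SVP in the gas phase. At this level the reaction is more uphill than the roughly thermoneutral one that the forecaster assumed. The migration of N7 meets a barrier of 46.9 kcal/mol in electronic energy above the minimum at the reactant end of the path at ωB97M-V/def2-TZVP//B3LYP-D3(BJ)/def2-SVP in the gas phase. On that height, the blind forecast of 31.0 kcal/mol for the barrier in electronic energy above the minimum at the reactant end of the path at ωB97M-V/def2-TZVP//B3LYP-D3(BJ)/def2-SVP in the gas phase came out 15.9 kcal/mol too low.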